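`C/N=[C:6](/N)[C:1](=[O:8])[CH:2](C)C`

Which bonds have to be made and broken among C1, C2, C6 and O8 in `C/N=[C:6](/N)[C:1](=[O:8])[CH:2](C)C>>[O+:8]#[C-:1].C/N=[C:6](/N)[CH:2](C)C`? A class here gathers steps in which the same bonds change; in this step a carbon-carbon bond forms, two carbon-carbon bonds break and a carbon-oxygen double bond becomes a triple bond; its fellow members are steps that start from one molecule, from two public data sets, recomputed here. The class takes in which changing bonds share an atom and leaves out all else in a structure; in size the members go up to 10 non-hydrogen atoms.

What does the reactant contain at these atoms? It is a ketone: the carbonyl carbon C1 has a double bond to O8 and single bonds to two carbons, C2 and C6. C2 carries one hydrogen and two methyl groups. C6 carries an amino group and a double bond to a nitrogen that bears a methyl group.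

Which bond goes with which atoms? C2-C1 breaks and C1-C6 breaks, leaving C1 bonded to O8 alone. C1-O8 rises to a triple bond. C2-C6 forms as the new bond.

Which atoms make up the ring? At the saddle point C1, C2 and C6 form a three-membered ring, and O8 lies outside it.

What comes out of the step? There are two molecules. Carbon monoxide consists of C1 and O8, with a formal negative charge on C1 and a formal positive charge on O8. The other molecule is an amidine, whose C6 now bears C2 in place of C1.

Both barriers count from the minimum at the reactant end of the path, at B3LYP-D3(BJ)/def2-SVP in the gas phase, with geometries and harmonic frequencies of that level; in this class one molecule passes through the saddle point. A barrier with zero-point energy is the electronic barrier plus the change in the energy that vibrations retain at absolute zero. For this step the calculation gives 78.4 kcal/mol in electronic energy and 75.3 kcal/mol with zero-point energy: its correction is -3.1 kcal/mol. 36 steps of the class are counted: their median correction is -3.2 kcal/mol, and four of five run from -4.1 kcal/mol to -2.7 kcal/mol; this step's correction lies inside that range. With 3.2 kcal/mol taken off, the electronic barrier met the barrier with zero-point energy within 0.9 kcal/mol in at least four of five counted steps; the same serves for a further step of the class. For this step the median correction gives 75.2 kcal/mol, the computed barrier 75.3 kcal/mol: a gap of 0.1 kcal/mol, inside the margin.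

How often such an estimate holds was counted on some computed cases of the class; for further cases it may hold less often.

On the same geometries the more reliable ωB97M-V/def2-TZVP gives this step an electronic barrier of 86.7 kcal/mol.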